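Which bonds change in the reaction `[BH3-:9][NH3+:5].CCCC[C:1](C)=[O:6]>>[BH2:9][NH2:5].CCCC[C@@H:1](C)[OH:6]`, and where does the barrier of this step stand among the steps of its class?

In `[BH3-:9][NH3+:5]`, boron B9 and nitrogen N5 are bonded directly to each other. B9 carries three hydrogens, among them H9, and a formal negative charge; N5 carries three hydrogens, among them H5, and a formal positive charge. In the ketone `CCCC[C:1](C)=[O:6]`, the carbonyl carbon C1 bears a methyl group and a straight butyl chain and has no hydrogen of its own, while O6 is bonded to C1 alone, by a double bond. The step drawn here, read from left to right, is a transfer of two hydrogens from an amine borane to a carbonyl group.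

One hydrogen from each end of the amine borane takes part: H9 from B9 and H5 from N5. The other two hydrogens on B9 and the other two on N5 stay where they are drawn, and the methyl group and the butyl chain stay on C1. Two bonds break, B9-H9 and H5-N5. Two bonds form in the same step, H9-C1 and H5-O6. H9 passes from boron to carbon, and H5 passes from nitrogen to oxygen. C1-O6 drops to a single bond. B9 and N5 stay bonded to each other as drawn, and both lose their formal charges. The new alcohol `CCCC[C@@H:1](C)[OH:6]` has a hydroxyl group made of O6 and the former H5, and C1 now bears the former H9. With methyl, butyl, H9 and O6 as four different groups, C1 is drawn as a stereocentre of one defined configuration. The other product, `[BH2:9][NH2:5]`, has two hydrogens on B9 and two on N5.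

Counted from the complex of the two partners: electronic energies, gas phase, geometries from B3LYP-D3(BJ)/def2-SVP throughout. From the separated molecules this step's barrier at B3LYP-D3(BJ)/def2-SVP reads 1.0 kcal/mol; they first bind to a complex 12.7 kcal/mol below them, and from that complex the barriers here are counted. Keep basis-set superposition in mind: with a double-zeta basis, partners that sit close use each other's basis functions, so the complex and the saddle point both come out a few kcal/mol too low relative to the separated molecules. +1.5 kcal/mol: by so much this step's barrier moves from B3LYP-D3(BJ)/def2-SVP, 13.7 kcal/mol, to B3LYP-D3(BJ)/def2-TZVP, 15.2 kcal/mol. Its class, 155 steps computed alike, has a median of +1.4 kcal/mol for that change, with eight of ten from +0.7 kcal/mol to +1.9 kcal/mol: this step lies inside that span. Add the class's median to a barrier at B3LYP-D3(BJ)/def2-SVP: in eight of ten or more of these steps the sum lay within 0.7 kcal/mol of the barrier at B3LYP-D3(BJ)/def2-TZVP; on a next step of the class allow for as much. For this step too the sum came within the allowance: 15.1 kcal/mol, 0.1 kcal/mol from its barrier at B3LYP-D3(BJ)/def2-TZVP; taken as it is, the barrier at B3LYP-D3(BJ)/def2-SVP misses that at B3LYP-D3(BJ)/def2-TZVP by 1.5 kcal/mol; this step is one of the 155 steps counted.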